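Start with the groups that sit on the reacting atoms, as you see them in `[H]/N=[C:3](\[C:2](C)=[NH+:8]/[CH2-:4])[CH2:6]C>>C[C:2](=[C:3]=N)[NH:8][CH2:4][CH2:6]C`. The bonds that change in this step: a carbon-carbon bond forms, a carbon-carbon bond breaks, a carbon-carbon single bond becomes a double bond and a carbon-nitrogen double bond becomes a single bond; the members of its class, steps that start from one molecule, drawn from a public data set and recomputed here, share this pattern. Of a structure only the changing bonds, and which of them have an atom in common, decide on membership; 9 non-hydrogen atoms is the largest member's size. What does the drawing of the reactant show you? C3 carries an ethyl group, attached through its methylene carbon C6, and a nitrogen with one hydrogen, joined to C3 by a double bond. The third neighbour of C3 is C2, which bears a methyl group and is double-bonded to N8. N8 carries one hydrogen and the formal positive charge. Beside it stands C4, a methylene end with the formal negative charge, and C4 has no carbon neighbour at all. Where does the step act? At C6, whose partner changes: C4-C6 forms and C6-C3 breaks. C2-C3 rises to a double bond. And what is new in the product? N8 now bears a propyl chain made of C4, C6 and the methyl group, and its bond to C2 is single. C3 bears two double bonds, one to C2 and one to its nitrogen, and both formal charges are gone. Both barriers count from the minimum at the reactant end of the path, at B3LYP-D3(BJ)/def2-SVP in the gas phase, with geometries and harmonic frequencies of that level; in this class one molecule passes through the saddle point. Vibrations keep half a quantum each even at absolute zero: the zero-point energy; its change on the way to the saddle point goes into the barrier. This step's barrier: 53.2 kcal/mol in electronic energy, 50.8 kcal/mol with zero-point energy; the correction is -2.4 kcal/mol. The class is counted over 35 steps: their median correction is -2.0 kcal/mol, and four in five of them fall between -2.3 kcal/mol and -0.6 kcal/mol; the step told here lies under that range. On a further step of the class take 2.0 kcal/mol off the electronic barrier and keep a margin of 1.4 kcal/mol: that held in at least four of five counted steps. Applied here the rule yields 51.2 kcal/mol, the calculation 50.8 kcal/mol; that leaves 0.4 kcal/mol, which is inside the margin; the margin is the greater distance from the median to an end of the range, so a step past the end nearer the median may still fall inside it.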